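Start with what hangs on the reacting ring atoms of `C[c:2]1[n:4][n:8](-c2ccccc2Cl)[c:3](=O)[o:1]1`: C2 carries a methyl group, N8 carries a phenyl ring with a chlorine on the carbon next to its point of attachment, and C3 carries a carbonyl oxygen. The step as drawn is `C[c:2]1[n:4][n:8](-c2ccccc2Cl)[c:3](=O)[o:1]1>>C[C:2]#[N+:4][N-:8]c1ccccc1Cl.O=[C:3]=[O:1]`. The step drawn here, read from left to right, is a loss of carbon dioxide from a 1,3,4-oxadiazol-2(3H)-one to a nitrile imine.

The starting material is a single five-membered ring made of two nitrogens, two carbons and one oxygen. In that ring, O1 bridges C2 and C3, N8 is bonded to C3 and N4, and N4 is bonded to C2. Two bonds break: C2-O1 and N8-C3. The product side shows no newly joined pair of atoms, and the two breaks open the ring into two separate molecules. One is `O=[C:3]=[O:1]`, built from C3, O1 and the carbonyl oxygen. Here C3-O1 rises to a double bond, and O1 has C3 as its sole partner. The other is `C[C:2]#[N+:4][N-:8]c1ccccc1Cl`, an open chain in which C2-N4 is drawn as a triple bond. In that chain, N4 bears a formal positive charge and N8 a formal negative charge. C2 has the methyl carbon and N4 as its two neighbours.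

One set of geometries, optimised at B3LYP-D3(BJ)/def2-SVP, serves both levels; reaction energies are differences between the separate, relaxed molecules of the two sides; electronic energies in the gas phase are used throughout. This step's reaction energy reads 35.4 kcal/mol at B3LYP/def2-SVP and 40.8 kcal/mol at B3LYP-D3(BJ)/def2-SVP: a shift of +5.4 kcal/mol. For this class (111 counted steps), the shift has a median of +4.6 kcal/mol, eight of ten from +3.9 kcal/mol to +5.1 kcal/mol; this step, one of those counted, lies over that span. For a further step of this class, add 4.6 kcal/mol to its reaction energy at B3LYP/def2-SVP to estimate the one at B3LYP-D3(BJ)/def2-SVP, with a margin of 0.7 kcal/mol (how far the span above reaches from its median); the margin is on the shift between the two levels alone, not on how accurate either level is. On this step: 35.4 kcal/mol plus 4.6 kcal/mol gives 40.0 kcal/mol, where B3LYP-D3(BJ)/def2-SVP gives 40.8 kcal/mol; 0.8 kcal/mol apart, outside the margin.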